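Take the groups on the reacting atoms in `C(C[C@H](NC(=O)c1ccc(-[c:11]2[n:8][n:10][c:5]([n:2][n:7]2)C)cc1)C)NCCCCN.C1C[CH:1]=[CH:9]1>>[N:10]1[C@:5]2([N:2]=[N:7][C@@:11](c3ccc(C(=O)N[C@@H](CCNCCCCN)C)cc3)([N:8]=1)[C@H:1]1[C@@H:9]2CC1)C`: C5 bears a methyl group, C11 bears a benzene ring with the amide side chain in the para position, and C1 and C9, the alkene carbons of the cyclobutene, bear one hydrogen each. The core of the substrate is a six-membered ring of four nitrogens and two carbons. As drawn, the step is a cycloaddition of an alkene to a tetrazine, as far as the bicycle that still holds nitrogen. C11-C1 and C5-C9 form. C1-C9 becomes single, N2-N7 and N8-N10 rise to double bonds, and N7-C11, C11-N8, C5-N2 and C5-N10 drop to single bonds.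

The forecaster was shown the drawings, the changing bonds, the method and the questions, but no number. The forecaster reasoned that the four ring nitrogens should keep the acceptor orbital of this ring low. It judged that the methyl group and the conjugated aryl ring would make the ring less reactive than the parent. The forecaster thought that the cyclobutene would be more reactive than an ordinary alkene. It reasoned that attraction between the partners on approach should help the barrier. The forecaster argued that the aryl ring on C11 should resist pyramidalisation at that carbon. It expected C5-C9 to be the shorter forming bond at the transition state and C11-C1 the longer. The neural network potential OrbMol v2 supplied both geometries and energies. The potential stands in for ωB97M-V/def2-TZVPD. A small network trained on related steps at the potential's target DFT level corrected both geometries and energies.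

Now the saddle point itself. The computed structure has C11-C1 of length 2.18 Å and C5-C9 at 2.11 Å at the saddle point. The forecast of 2.25 Å for C11-C1 proved 0.07 Å too long. As for the bond at the methyl-bearing carbon, the forecast of 2.18 Å for C5-C9 proved 0.07 Å too long.

How far have the bonds changed in this picture? Charges and Wiberg bond orders are from GFN2-xTB. The two new bonds show a bond order of 0.28 for C11-C1 in the transition structure and a bond order of 0.32 for C5-C9. The alkene link of the cyclobutene stands at a bond order of 1.52 for C1-C9. Around the aryl-bearing carbon the ring has a bond order of 1.24 for N7-C11 and a bond order of 1.22 for C11-N8. Around the methyl-bearing carbon it has a bond order of 1.23 for C5-N2 and a bond order of 1.22 for C5-N10. The two nitrogen-nitrogen links carry a bond order of 1.54 for N2-N7 and a bond order of 1.55 for N8-N10.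

Then the energies. Energies are gas-phase electronic energy, counted from the separate molecules.

How high is the climb? The calculation yields a barrier that comes to 8.1 kcal/mol. The blind guess of 12.0 kcal/mol for the barrier turned out 3.9 kcal/mol too high. Where does the step finish? The bicycle that holds both nitrogen-nitrogen double bonds comes with a reaction energy of -29.8 kcal/mol between the separate, relaxed molecules of the two sides. A single initial conformer stands behind the barrier.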